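The bonds to be made and broken can be read from the labels in `CC(C)/[CH:7]=[S+:6]/[O-:8].O=C[CH:4]=[CH2:1]>>CC(C)[C@H:7]1[S:6][O:8][C@H:4](C=O)[CH2:1]1`. C7-C1 forms and O8-C4 forms. C7-S6 drops to a single bond, and C1-C4 drops to a single bond. No bond in the drawing vanishes altogether. As drawn, from left to right, this step is a 1,3-dipolar cycloaddition of a sulfine (a thiocarbonyl oxide) to an alkene.

What can be taken from the drawing alone? C7 carries the isopropyl group and one hydrogen, and it is doubly bonded to S6, which bears the positive charge. O8 is singly bonded to S6 and bears the negative charge. In the other molecule, `[CH2:1]=[CH:4]C=O`, C1 is the methylene end of the carbon-carbon double bond, and C4 carries the aldehyde group. Joining C7 to C1 and O8 to C4 closes a ring of five atoms as drawn: C7, S6, O8, C4 and C1 around the ring, with the isopropyl group on C7 and the aldehyde group on C4. Both charges are gone in the drawn product.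

That is all the drawing says, and it leaves a sceptic with questions. How high is the barrier? Where on the path does the transition state lie? Is there one stage or more than one? Do C7-C1 and O8-C4 change together or one after the other?

Every figure needs its yardstick: energies are given in electronic energy at B3LYP-D3(BJ)/def2-SVP in the gas phase, unless something else is named, and a barrier is counted from the complex of the two partners. For the bonds, bond orders are Wiberg bond orders in the IAO basis.

The two distances to watch are the gap between C7 and C1 and the gap between O8 and C4, each with its bond order and the energy beside it. On the climb, 24% into the stretch of the path in which the bonds change, the electronic energy at B3LYP-D3(BJ)/def2-SVP in the gas phase stands at 9.8 kcal/mol above the complex of the two partners; C7-C1 is 2.31 Å long (bond order 0.22), O8-C4 is 2.50 Å long (0.12).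

Now the top of that climb. What does it cost? The calculation puts the step at a 12.5 kcal/mol barrier in electronic energy above the complex of the two partners at B3LYP-D3(BJ)/def2-SVP in the gas phase. What does a second level say for the same height? It gives a 20.8 kcal/mol barrier in electronic energy above the complex of the two partners at ωB97M-V/def2-TZVP//B3LYP-D3(BJ)/def2-SVP in the gas phase.

How do the atoms stand at the saddle point? In the transition state the reacting atoms form a ring of five atoms, and the calculation has it exo, with the aldehyde's carbonyl group s-cis to the C1-C4 double bond. Where does it lie? The transition state lies at 42% of the stretch of the path in which the bonds change, and judged by how far the bond changes have come, the transition state is early.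

A sceptic still wants the sequence of events. Is the path a single stage? Along the path the bonds change in one stage. Do the two new bonds move as a pair? Along the path O8-C4 lags behind C7-C1. Each of them can be dated on the path: C7-C1 is half changed at 43% of the stretch of the path in which the bonds change, and O8-C4 is half changed at 65% of that stretch.

What do the two contacts look like on the far side of the top? Read the same lengths and bond orders once more. There, 97% into the stretch of the path in which the bonds change, the electronic energy at B3LYP-D3(BJ)/def2-SVP in the gas phase stands at 20.9 kcal/mol below the complex of the two partners; C7-C1 is 1.55 Å long (bond order 0.98), O8-C4 is 1.64 Å long (0.85).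

At 97% of that stretch the path is not yet at its end: the energy there lies 14.7 kcal/mol above the minimum at the product end of the path. The calculation finds a reaction energy of -35.6 kcal/mol in electronic energy between the minima at the two ends of the path at B3LYP-D3(BJ)/def2-SVP in the gas phase. A basis as small as def2-SVP describes oxidised sulfur poorly. B3LYP-D3(BJ)/def2-SVP puts this step's reaction energy too low: on the same geometries ωB97M-V/def2-TZVP gives -30.9 kcal/mol.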